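The drawn step is `C1C[C:6](=[O+:2][O-:8])C1.CC(=O)OCCC[SH:1]>>CC(=O)OCCC[S:1][C:6]1([O:2][OH:8])CCC1`. The molecule on the left holds a four-membered carbon ring. Its ring carbon C6 carries a double bond to O2, a formally positive oxygen, and O2 carries O8, a formally negative terminal oxygen. In the molecule on the right, S1 bears H1 and stands at the end of a three-carbon chain with an ester group at the other end. As drawn, from left to right, this step is an addition of the S-H bond of a single thiol molecule across a carbonyl oxide, computed in the gas phase. Here partner A is `[O-:8][O+:2]=[C:6]1CCC1`, which bears O2, C6 and O8, and partner B is `CC(=O)OCCC[SH:1]`, which bears S1 and H1. The structures fix the bookkeeping: C6-S1 and O8-H1 form, S1-H1 breaks, and C6-O2 drops to a single bond. What lengths do these bonds have at the transition state, and where between reactant and product does that point lie?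

The saddle point has a single imaginary frequency of 463i cm-1. Its optimised structure shows 2.76 Å for C6-S1 and 1.42 Å for O8-H1 and 1.50 Å for S1-H1 at the transition state. For comparison, the ends of the path show S1-H1 measuring 1.38 Å at the reactant end of the path, C6-S1 measuring 1.86 Å at the product end of the path and O8-H1 measuring 0.98 Å. How far has each bond come in electronic terms? Here charges are IAO charges and bond orders are Wiberg bond orders in the IAO basis, at B3LYP-D3(BJ)/def2-SVP. The saddle point carries C6-S1 with a bond order of 0.20 at the transition state, O8-H1 with a bond order of 0.29 and S1-H1 with a bond order of 0.67. On average the three forming and breaking bonds stand at 25% of their change in bond order, and this is an early transition state. Do the bond changes run as a single event? In the calculation, along the path the bonds change in one stage, and along the path O8-H1 and S1-H1 change together. What moves in the imaginary mode? Of the stretching of the three forming and breaking bonds in the imaginary mode, O8-H1 makes up 66%, and of the stretching of the three forming and breaking bonds in the imaginary mode, S1-H1 makes up 31%.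

The remaining questions concern energy: which frontier pairing of the partners lies closer, what bending each partner costs, and how high the barrier is. For all of these, the setting, unless another is named: electronic energy, ωB97M-V/def2-TZVP//B3LYP-D3(BJ)/def2-SVP, the gas phase, with a barrier measured from the complex of the two partners. On the orbitals, the gap from the HOMO of partner B to the LUMO of partner A at B3LYP-D3(BJ)/def2-SVP, 4.6 eV, is smaller than the gap from the HOMO of partner A to the LUMO of partner B at B3LYP-D3(BJ)/def2-SVP, 6.2 eV. On the shapes, the electronic distortion energy of partner B at B3LYP-D3(BJ)/def2-SVP in the gas phase, 8.6 kcal/mol, is larger than that of partner A, 6.4 kcal/mol. Once distorted, the partners meet with an electronic interaction energy of -27.4 kcal/mol between the two distorted partners at the transition state at B3LYP-D3(BJ)/def2-SVP in the gas phase. The climb itself comes out as a barrier that comes to 4.7 kcal/mol above the complex of the two partners, in electronic energy at ωB97M-V/def2-TZVP//B3LYP-D3(BJ)/def2-SVP in the gas phase. The step ends with a reaction energy of -35.6 kcal/mol between the minima at the two ends of the path, in electronic energy at ωB97M-V/def2-TZVP//B3LYP-D3(BJ)/def2-SVP in the gas phase.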